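`CCC/[C:5](C)=[S+:1]/[O-:3].C[C:9]#[CH:7]`

Start with what you can read off the drawings. The first partner, `CCC/[C:5](C)=[S+:1]/[O-:3]`, has a propyl and a methyl group on C5, and C5 is doubly bonded to S1. S1 carries a positive formal charge and O3 a negative one. The second partner is an alkyne with a hydrogen on C7. On C9 it carries the group that varies: a methyl group in `[CH:7]#[C:9]C`, a trifluoromethyl group in `[CH:7]#[C:9]C(F)(F)F`. Which bonds must form? C5-C9 forms and O3-C7 forms. Those two bonds close a ring of five atoms. The varied group sits directly on an atom that gains a bond.

What would you guess from the structures alone? The forecaster reasoned that the trifluoromethyl group would pull electron density out of the alkyne and lower its empty orbital. The gap to the other partner's filled orbital should then narrow, and C9 should become a better target for C5. The forecaster argued that a methyl group would do the reverse and make the alkyne a poorer acceptor. The forecaster expected some penalty from the size of the trifluoromethyl group beside the new bond at C9. It judged that the electronic benefit would outweigh that penalty. It concluded that the trifluoromethyl member would have the lower barrier, and that the penalty would moderate the gap.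

Now the energies: unless something else is named, an energy here is an electronic energy at ωB97M-V/def2-TZVP on geometries from B3LYP-D3(BJ)/def2-SVP in the gas phase, and a barrier is counted from the separated molecules. As to the direction of the change, the blind forecast that the trifluoromethyl member would have the lower barrier holds: the barrier in electronic energy above the separated molecules at ωB97M-V/def2-TZVP//B3LYP-D3(BJ)/def2-SVP in the gas phase for the methyl member, 27.8 kcal/mol, is higher than that for the trifluoromethyl member, 19.5 kcal/mol. The blind forecast of 3.0 kcal/mol for the gap by which the trifluoromethyl member would lie below the other, both barriers taken in electronic energy above the separated molecules at ωB97M-V/def2-TZVP//B3LYP-D3(BJ)/def2-SVP in the gas phase, came out 5.3 kcal/mol too small. Set side by side, the barrier in electronic energy above the separated molecules at ωB97M-V/def2-TZVP//B3LYP-D3(BJ)/def2-SVP in the gas phase of the methyl member lies 8.3 kcal/mol above that of the trifluoromethyl member.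

What do you find at each transition state? Begin at C9, where the change was made, and ask about C5-C9. In the optimised structures, C5-C9 at the transition state of the trifluoromethyl member, 2.40 Å, is longer than that bond at the transition state of the methyl member, 2.30 Å. Now cross to the other end of the alkyne and ask about O3-C7. O3-C7 at the transition state of the trifluoromethyl member, 1.98 Å, is shorter than that bond at the transition state of the methyl member, 2.06 Å.

Next, the bond orders: the bond orders are of Wiberg's kind, in the IAO basis, at B3LYP-D3(BJ)/def2-SVP. On the carbon-carbon bond, the share of its change in bond order that C5-C9 has made at the transition state of the trifluoromethyl member, 27%, is smaller than that at the transition state of the methyl member, 33%. On the carbon-oxygen bond, the share of its change in bond order that O3-C7 has made at the transition state of the trifluoromethyl member, 33%, and that at the transition state of the methyl member, 31%, are about the same. At the transition state of the methyl member, C5-C9 and O3-C7 are about equally far along. Placed on the path, the transition state is early in both members.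

Where does the step end, once the ring is closed? The reaction energy in electronic energy between the separate, relaxed molecules of the two sides at ωB97M-V/def2-TZVP//B3LYP-D3(BJ)/def2-SVP in the gas phase for the methyl member, -45.9 kcal/mol, is higher than that for the trifluoromethyl member, -56.1 kcal/mol.

Does the O3-C7 distance go along with the barrier in this pair?

In this pair the lower barrier in electronic energy above the separated molecules at ωB97M-V/def2-TZVP//B3LYP-D3(BJ)/def2-SVP in the gas phase goes with the shorter O3-C7 distance at the transition state.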